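A tert-butyl group sits on one ketene and a chlorine atom on the other, each on the end carbon of the ketene unit: `CC(C)(C)[CH:6]=[C:9]=O.ClC=[C:4]=[O:5]>>CC(C)(C)[C@@H:6]1[C:9](=O)[O:5]/[C:4]1=C/Cl`. As drawn, from left to right, this step is a [2+2] cycloaddition of two ketenes to a 4-alkylidene beta-lactone (the diketene type).

The tert-butyl partner is `CC(C)(C)[CH:6]=[C:9]=O`. In it, C6 carries the tert-butyl group and one hydrogen and is double-bonded to C9, the central carbon of the ketene, which is double-bonded in turn to an oxygen that bears no label. The chlorine partner is `[O:5]=[C:4]=CCl`. Its end carbon, also unlabelled, carries the chlorine and one hydrogen and is double-bonded to the central carbon C4, and C4 is double-bonded to O5.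

Two bonds form between the molecules. C6-C4 is a new bond from the end carbon of the tert-butyl ketene to the central carbon of the chlorine ketene. C9-O5 is a new bond from the central carbon of the tert-butyl ketene to the oxygen of the chlorine ketene. In the same step, C6-C9 drops to a single bond, and C4-O5 drops to a single bond.

The product `CC(C)(C)[C@@H:6]1[C:9](=O)[O:5]/[C:4]1=C/Cl` has a new four-membered ring. C6, C9, O5 and C4 make up that ring, with O5 now bonded to two carbons. C6 bears the tert-butyl group and its hydrogen and is now a stereocentre, C9 bears its oxygen as a ring carbonyl, and C4 bears the carbon with the chlorine through a double bond outside the ring.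

Gas phase, electronic energies, barriers from the separated molecules; the geometries come from B3LYP-D3(BJ)/def2-SVP. This step's barrier reads 17.6 kcal/mol at M06-2X/def2-TZVP and 16.4 kcal/mol at ωB97M-V/def2-TZVP, a move by -1.2 kcal/mol. Eight of ten of the 266 steps of its class computed alike show a move between -1.8 kcal/mol and -0.3 kcal/mol, with a median of -0.9 kcal/mol: this step lies inside that span. The barrier at M06-2X/def2-TZVP with the class's median added came within 0.9 kcal/mol of the barrier at ωB97M-V/def2-TZVP in eight of ten or more of these steps: allow for as much on a next step of the class. For this step too the sum came within the allowance: 16.7 kcal/mol, 0.3 kcal/mol from its barrier at ωB97M-V/def2-TZVP.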